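On seeing the allyl aryl ether `[CH2:1]=[CH:12][CH2:11][O:4][c:10]1[cH:9][cH:13][cH:6][cH:3][c:7]1C(=O)OC`, the forecaster thought of a sigmatropic shift that would run in one go through a chair-shaped ring of six atoms. The bonds that change were given: O4-C11 breaks, C9-C1 forms, and the allyl group ends up on C9 of the dienone `[CH2:11]=[CH:12][CH2:1][C@@H:9]1[CH:13]=[CH:6][CH:3]=[C:7](C(=O)OC)[C:10]1=[O:4]`, next to the new carbonyl group at C10. The ester group stands on C7, the ring carbon on the other side of C10.

The forecaster reasoned that the ester group would steady the negative charge gathering on the oxygen and the ring. It expected this to take something off the barrier. The forecaster judged the loss of the benzene ring's special stability to be the main cost. It also expected the ordered ring arrangement to carry an entropy penalty that would add to the free energy of activation. From the dienone being the less stable partner, the forecaster inferred that the breaking bond should be stretched while the forming bond should still be long. Its guess for the look of the transition state was that it would be central.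

Now to the optimised saddle point, a chair in which six of the labelled atoms make up the ring. For the new carbon-carbon bond the calculation finds C9-C1 measuring 2.22 Å at the transition state, against C9-C1 measuring 1.57 Å at the product end of the path. The blind forecast of 2.22 Å for C9-C1 at the transition state is exactly the calculated value and counts as a hit. The ether bond starts with O4-C11 measuring 1.43 Å at the reactant end of the path and the saddle point has O4-C11 measuring 2.15 Å at the transition state. On this distance, the forecast of 2.00 Å for O4-C11 is 0.15 Å shorter than the calculated value and counts as a hit.

How far have the two bonds come in terms of bonding? A word on definitions: the charges are IAO charges and the bond orders are of Wiberg's kind, in the IAO basis, at B3LYP-D3(BJ)/def2-SVP. The saddle point shows a C9-C1 bond order of 0.36 at the transition state and an O4-C11 bond order of 0.27. Put as progress, C9-C1 has covered 39% of the way to its product bond order, and O4-C11 has covered 71% of the way to its product bond order. At the transition state, O4-C11 is further along than C9-C1, and the path has a single stage. The carbonyl group is on its way too, with a C10-O4 bond order of 1.48 at the transition state, and the allyl fragment has a C11-C12 bond order of 1.52 and a C12-C1 bond order of 1.42. The oxygen goes from O4 with a charge of -0.36 e at the reactant end of the path to O4 with a charge of -0.44 e at the transition state. In the calculation, on average the two forming and breaking bonds stand at 55% of their change in bond order. As to where the saddle point lies along the path, the blind forecast that the transition state would be central holds: the saddle point is central.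

That leaves the energies. The convention is this: energies are given in free energy (harmonic, 1 atm) at ωB97M-V/def2-TZVP//B3LYP-D3(BJ)/def2-SVP in the gas phase, unless something else is named, and a barrier is counted from the minimum at the reactant end of the path. The dienone end comes out with a reaction energy of 8.5 kcal/mol in free energy (harmonic, 1 atm) between the minima at the two ends of the path at ωB97M-V/def2-TZVP//B3LYP-D3(BJ)/def2-SVP in the gas phase. The choice of functional matters for the climb: the geometry level itself yields a 31.9 kcal/mol barrier in free energy (harmonic, 1 atm) above the minimum at the reactant end of the path at B3LYP-D3(BJ)/def2-SVP in the gas phase, and another functional yields a 39.5 kcal/mol barrier in free energy (harmonic, 1 atm) above the minimum at the reactant end of the path at M06-2X/def2-TZVP//B3LYP-D3(BJ)/def2-SVP in the gas phase. A continuum of acetonitrile was also tried: going from the gas phase to the SMD (solvation model based on density) continuum model of acetonitrile at B3LYP-D3(BJ)/def2-SVP, in electronic energy, lowers the barrier, counted from the reactant at its lowest located minimum, by 1.2 kcal/mol. For the climb out of the ether the reference calculation arrives at a 38.4 kcal/mol barrier in free energy (harmonic, 1 atm) above the minimum at the reactant end of the path at ωB97M-V/def2-TZVP//B3LYP-D3(BJ)/def2-SVP in the gas phase. The blind forecast of 32.0 kcal/mol for the barrier in free energy (harmonic, 1 atm) above the minimum at the reactant end of the path at ωB97M-V/def2-TZVP//B3LYP-D3(BJ)/def2-SVP in the gas phase lies 6.4 kcal/mol under the calculated value.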